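One bond has to be made and one has to be broken in `c1ccc(OC[CH2:5][N+:2]#[C-:3])cc1>>c1ccc(OC[CH2:5][C:3]#[N:2])cc1`: C5-C3 forms and C5-N2 breaks. As drawn, from left to right, this step is a rearrangement of an isocyanide to a nitrile.

Read from the structures, C5 is a methylene carbon joined to a second methylene carbon, which carries an oxygen atom attached to a six-membered benzene ring. On the left, C5 is attached to N2, which bears a formal positive charge, and N2 is triple-bonded to the terminal atom C3, which bears a formal negative charge. On the right, C5 is attached to C3, C3 is triple-bonded to the terminal atom N2, and neither of these two atoms bears a formal charge. The atoms N2 and C3 remain joined on both sides, and C5 exchanges one of them for the other as its neighbour. The benzene ring, the oxygen atom and the second methylene carbon stand unchanged in both structures.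

The saddle point of this step and the minima on both sides were optimised at B3LYP-D3(BJ)/def2-SVP in the gas phase, and every other level named below is a single point on those geometries. How high is the barrier at the level of the geometry? What does each single point give for the same saddle point and the same minima? How far apart in energy do the two sides of the step lie? And by how much does each barrier differ from the one at the level of the geometry?

Energies are given in electronic energy at B3LYP-D3(BJ)/def2-SVP in the gas phase, unless something else is named, and a barrier is counted from the reactant at its lowest located minimum. The passage of C5 from N2 to C3 meets a 43.9 kcal/mol barrier in electronic energy above the reactant at its lowest located minimum at B3LYP-D3(BJ)/def2-SVP in the gas phase. The first single point gives a 41.1 kcal/mol barrier in electronic energy above the reactant at its lowest located minimum at B3LYP/6-31G(d)//B3LYP-D3(BJ)/def2-SVP in the gas phase. The second yields a 40.3 kcal/mol barrier in electronic energy above the reactant at its lowest located minimum at ωB97X-D/6-311+G(d,p)//B3LYP-D3(BJ)/def2-SVP in the gas phase. The third returns a 40.7 kcal/mol barrier in electronic energy above the reactant at its lowest located minimum at ωB97X-D/def2-TZVP//B3LYP-D3(BJ)/def2-SVP in the gas phase. The fourth comes out with a 39.6 kcal/mol barrier in electronic energy above the reactant at its lowest located minimum at M06-2X/def2-TZVP//B3LYP-D3(BJ)/def2-SVP in the gas phase. The fifth brings a 40.0 kcal/mol barrier in electronic energy above the reactant at its lowest located minimum at PBE0-D3(BJ)/def2-TZVP//B3LYP-D3(BJ)/def2-SVP in the gas phase.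

Now the two ends of the step. Between the isocyanide on the left and the nitrile on the right, the calculation places a reaction energy in electronic energy between the separate, relaxed molecules of the two sides at B3LYP-D3(BJ)/def2-SVP in the gas phase that comes to -20.5 kcal/mol. The first single point yields a reaction energy in electronic energy between the separate, relaxed molecules of the two sides at B3LYP/6-31G(d)//B3LYP-D3(BJ)/def2-SVP in the gas phase that comes to -22.5 kcal/mol. The second has a reaction energy in electronic energy between the separate, relaxed molecules of the two sides at ωB97X-D/6-311+G(d,p)//B3LYP-D3(BJ)/def2-SVP in the gas phase that comes to -21.8 kcal/mol. The third returns a reaction energy in electronic energy between the separate, relaxed molecules of the two sides at ωB97X-D/def2-TZVP//B3LYP-D3(BJ)/def2-SVP in the gas phase that comes to -21.5 kcal/mol. The fourth comes out with a reaction energy in electronic energy between the separate, relaxed molecules of the two sides at M06-2X/def2-TZVP//B3LYP-D3(BJ)/def2-SVP in the gas phase that comes to -20.4 kcal/mol. The fifth brings a reaction energy in electronic energy between the separate, relaxed molecules of the two sides at PBE0-D3(BJ)/def2-TZVP//B3LYP-D3(BJ)/def2-SVP in the gas phase that comes to -22.5 kcal/mol.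

There remains each barrier set against the one at the level of the geometry, in the same order of single points. For the first, in electronic energy in the gas phase, the change from B3LYP-D3(BJ)/def2-SVP to B3LYP/6-31G(d)//B3LYP-D3(BJ)/def2-SVP lowers the barrier, counted from the reactant at its lowest located minimum, by 2.8 kcal/mol. For the second, in electronic energy in the gas phase, the change from B3LYP-D3(BJ)/def2-SVP to ωB97X-D/6-311+G(d,p)//B3LYP-D3(BJ)/def2-SVP lowers the barrier, counted from the reactant at its lowest located minimum, by 3.6 kcal/mol. For the third, in electronic energy in the gas phase, the change from B3LYP-D3(BJ)/def2-SVP to ωB97X-D/def2-TZVP//B3LYP-D3(BJ)/def2-SVP lowers the barrier, counted from the reactant at its lowest located minimum, by 3.2 kcal/mol. For the fourth, in electronic energy in the gas phase, the change from B3LYP-D3(BJ)/def2-SVP to M06-2X/def2-TZVP//B3LYP-D3(BJ)/def2-SVP lowers the barrier, counted from the reactant at its lowest located minimum, by 4.3 kcal/mol. For the fifth, in electronic energy in the gas phase, the change from B3LYP-D3(BJ)/def2-SVP to PBE0-D3(BJ)/def2-TZVP//B3LYP-D3(BJ)/def2-SVP lowers the barrier, counted from the reactant at its lowest located minimum, by 3.8 kcal/mol.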